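Take the reaction as drawn, and look at what sits on the reacting atoms: `FC(F)(F)[C:2]([S:4][CH2:9][CH:5]=[CH2:6])=[CH2:7]>>FC(F)(F)[C:2](=[S:4])[CH2:7][CH2:6][CH:5]=[CH2:9]`. The step drawn here, read from left to right, is a Claisen-type [3,3]-sigmatropic rearrangement of an allyl vinyl or allyl aryl ether, sulfide or amine.

What do you see on the left? C2 carries three things: the trifluoromethyl group, the sulfur S4 and, through a double bond, the methylene end C7. This is the vinyl part of the sulfide. S4 has a second neighbour, the methylene carbon C9. From C9 the chain runs on to C5, which bears one hydrogen, and C5 is joined by a double bond to the methylene end C6. This is the allyl part. Where is the one substituent other than hydrogen? It stands on C2, a reacting atom. C5, C6, C7 and C9 carry hydrogen and their chain neighbours, and S4 has its two carbon neighbours and nothing else.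

Which bonds change? Six of them. C7-C6 forms, and S4-C9 breaks. C2-S4 rises to a double bond, and C7-C2 drops to a single bond. C9-C5 rises to a double bond, and C5-C6 drops to a single bond. What shape do the reacting atoms take at the saddle point? There they form a ring of six atoms, a chair.

And what is new in the product, `[CH2:9]=[CH:5][CH2:6][CH2:7][C:2](=[S:4])C(F)(F)F`? It is an open chain with a carbon-sulfur double bond at C2, which keeps the trifluoromethyl group, and with C7 and C6 linked as neighbouring methylene groups. C9 is now the methylene end of the double bond to C5.

Both barriers are electronic energies in the gas phase, counted from the reactant at its lowest located minimum, on geometries from B3LYP-D3(BJ)/def2-SVP. This step's barrier is 17.0 kcal/mol at B3LYP-D3(BJ)/def2-SVP and 18.5 kcal/mol at B3LYP-D3(BJ)/def2-TZVP: it moves by +1.5 kcal/mol. Over 2,091 steps of the class, computed alike, that change has a median of -1.3 kcal/mol; its middle eight tenths run from -2.2 kcal/mol to -0.1 kcal/mol: this step lies over the upper end of that span. The barrier at B3LYP-D3(BJ)/def2-SVP with the class's median added came within 1.2 kcal/mol of the barrier at B3LYP-D3(BJ)/def2-TZVP in eight of ten or more of these steps: allow for as much on a next step of the class. On this step itself 17.0 kcal/mol with the median added gives 15.7 kcal/mol, 2.8 kcal/mol from the 18.5 kcal/mol at B3LYP-D3(BJ)/def2-TZVP: outside that allowance.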